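`c1cc[n:2]cc1.CC[C@H](C)[CH2:5][Cl:4]`

Bonds to track: N2-C5 and C5-Cl4, in the step `c1cc[n:2]cc1.CC[C@H](C)[CH2:5][Cl:4]>>CC[C@H](C)[CH2:5][n+:2]1ccccc1.[Cl-:4]`. N2-C5 forms and C5-Cl4 breaks, and those are the only two bonds that change. The step drawn here, read from left to right, is a Menshutkin-type alkylation of an azine at nitrogen by an alkyl halide. Reading the drawing: `c1cc[n:2]cc1` is a six-membered ring with N2 in it, neutral on the left and carrying a formal positive charge on the right. In `CC[C@H](C)[CH2:5][Cl:4]`, C5 is a methylene carbon bonded to Cl4 on the left and to N2 on the right, and Cl4 ends up as a chloride anion. The stereocentre beside C5 is drawn the same way on both sides, and none of its bonds changes. So two neutral molecules go in, and a cation and an anion come out.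

What I want from this step: how high is the climb from the separated molecules to the saddle point? And when a note says "the barrier", which number is that, given one saddle point and several kinds of energy?

Start with the convention: unless something else is named, an energy here is an electronic energy at ωB97M-V/def2-TZVP on geometries from B3LYP-D3(BJ)/ma-def2-SVP (with p functions on hydrogen) in a conductor-like polarizable continuum model of acetonitrile, and a barrier is counted from the separated molecules; the geometries were optimised in that medium too. For the bare electronic energy, the step has a barrier of 20.8 kcal/mol in electronic energy above the separated molecules at ωB97M-V/def2-TZVP//B3LYP-D3(BJ)/ma-def2-SVP (with p functions on hydrogen) in a conductor-like polarizable continuum model of acetonitrile.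

Zero-point energy is the vibrational energy that a molecule keeps even in its lowest vibrational state. Once that term is counted in, the saddle point carries a barrier of 20.9 kcal/mol in electronic energy with zero-point energy above the separated molecules at ωB97M-V/def2-TZVP//B3LYP-D3(BJ)/ma-def2-SVP (with p functions on hydrogen) in a conductor-like polarizable continuum model of acetonitrile. Enthalpy is the next rung, and here the step shows a barrier of 21.3 kcal/mol in enthalpy above the separated molecules at ωB97M-V/def2-TZVP//B3LYP-D3(BJ)/ma-def2-SVP (with p functions on hydrogen) in a conductor-like polarizable continuum model of acetonitrile. On to free energy, where the calculation has a barrier of 30.1 kcal/mol in free energy (harmonic, 1 atm) above the separated molecules at ωB97M-V/def2-TZVP//B3LYP-D3(BJ)/ma-def2-SVP (with p functions on hydrogen) in a conductor-like polarizable continuum model of acetonitrile. Now the treatment of the low modes: the same saddle point carries a barrier of 32.1 kcal/mol in free energy (low modes after Grimme, 1 atm) above the separated molecules at ωB97M-V/def2-TZVP//B3LYP-D3(BJ)/ma-def2-SVP (with p functions on hydrogen) in a conductor-like polarizable continuum model of acetonitrile. The standard state is the remaining switch, and with harmonic modes again the step has a barrier of 28.2 kcal/mol in free energy (harmonic, 1 M) above the separated molecules at ωB97M-V/def2-TZVP//B3LYP-D3(BJ)/ma-def2-SVP (with p functions on hydrogen) in a conductor-like polarizable continuum model of acetonitrile. With both switches thrown, my notes carry a barrier of 30.2 kcal/mol in free energy (low modes after Grimme, 1 M) above the separated molecules at ωB97M-V/def2-TZVP//B3LYP-D3(BJ)/ma-def2-SVP (with p functions on hydrogen) in a conductor-like polarizable continuum model of acetonitrile.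

Where does the step lead, once the cation and the chloride anion have formed? The step has a -15.5 kcal/mol reaction energy in electronic energy between the minima at the two ends of the path at ωB97M-V/def2-TZVP//B3LYP-D3(BJ)/ma-def2-SVP (with p functions on hydrogen) in a conductor-like polarizable continuum model of acetonitrile. The calculation also has a -22.9 kcal/mol reaction energy in electronic energy between the minima at the two ends of the path at B3LYP-D3(BJ)/ma-def2-SVP (with p functions on hydrogen) in a conductor-like polarizable continuum model of acetonitrile.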